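Which bonds are made and which are changed in the reaction `C[C:5]#[N+:2][S-:1].CN(c1ccccc1)[C:8]#[N:3]>>CN(c1ccccc1)[c:8]1[s:1][n:2][c:5](C)[n:3]1`, and what barrier does this reaction have?

The step drawn here, read from left to right, is a 1,3-dipolar cycloaddition of a nitrile sulfide to a nitrile.

Two bonds have to be made, C5-N3 and S1-C8, and no bond has to be broken. Two further bonds change their order. C5-N2 is a triple bond in the nitrile sulfide and a double bond in the product, written with localised bonds. N3-C8 is likewise a triple bond in the nitrile and a double bond in the product.

The nitrile sulfide is an open chain of three reacting atoms, C5, N2 and S1. C5 carries a methyl group and is triply bonded to N2, and N2 is bonded in turn to S1. As drawn, N2 bears a formal positive charge and S1 a formal negative charge, and S1 has no other neighbour. The molecule is neutral overall.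

The nitrile partner is a cyanamide. C8 is triply bonded to N3 and singly bonded to an amine nitrogen, which carries a methyl group and a phenyl ring. N3 has no other neighbour, and neither N3 nor C8 bears a formal charge.

The new bonds join the ends of the three-atom chain to the two atoms of the nitrile: C5 bonds to the nitrogen N3, and S1 bonds to the carbon C8. The product is a neutral thiadiazole, with a five-membered ring that runs S1, N2, C5, N3, C8. In it, C5 bears the methyl group, C8 bears the amine nitrogen with its methyl group and phenyl ring, and the formal charges on N2 and S1 are gone.

In this class two molecules meet at the saddle point; level, geometries and harmonic frequencies: B3LYP-D3(BJ)/def2-SVP, gas phase; both barriers count from the separated molecules.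

Vibrations keep half a quantum each even at absolute zero: the zero-point energy; its change on the way to the saddle point goes into the barrier.

The barrier goes from 2.5 kcal/mol in electronic energy to 3.6 kcal/mol with zero-point energy: by +1.1 kcal/mol.

30 reactions counted for the class: a median correction of +0.9 kcal/mol, four in five between +0.6 kcal/mol and +1.3 kcal/mol.

Adding 0.9 kcal/mol to the electronic barrier of each of these reactions gave the one with zero-point energy to within 0.4 kcal/mol in at least four cases in five: the margin to keep.

For this reaction the sum is 3.4 kcal/mol, the computed barrier 3.6 kcal/mol: a gap of 0.2 kcal/mol, inside the margin.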